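Read `O=[C:7](O)[CH2:2][CH2:4][O:3]O` as drawn. C7 is the carbon of a carboxylic acid group and carries a carbonyl oxygen and a hydroxyl group. It is bonded to the methylene carbon C2, which is bonded to the methylene carbon C4. C4 carries O3, the inner oxygen of a hydroperoxy group, and O3 bears a further oxygen with its hydrogen. The products are `[CH2:4]=[CH2:2]` and `O=[C:7](O)[O:3]O`. To get there, C7-O3 forms, C2-C7 breaks and C4-O3 breaks, while C4-C2 rises to a double bond. The four reacting atoms C7, C2, C4 and O3 make up a ring of four atoms at the saddle point.

From the structures alone, the forecaster expected a costly step. It reasoned that a ring this small would give poor overlap for the new bond. The forecaster thought that the carbonyl group would help somewhat by letting C7 accept a lone pair of O3, and that the hydroxyl on the peroxide oxygen would add no push. On geometry, the forecaster argued that the growing double bond between the methylene carbons would drive the loss of C2-C7. It expected the new bond at the carbonyl carbon to be hard to make and to remain long at the saddle point. The breaking bond C2-C7 should then be much stretched there, and the forecaster concluded that it would be further along than C7-O3.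

The saddle point and the energies are the RGD1 data set's: electronic energies at B3LYP-D3/TZVP in the gas phase, each side as the set optimised it, each molecule on its own. The set assigned the saddle point to this reaction with a trained classifier and reports no path followed from it at a DFT level. Bond orders (Wiberg, IAO basis) and IAO charges are ours, at B3LYP-D3(BJ)/def2-SVP on the set's geometries.

The optimised saddle point has C7-O3 at 1.58 Å and C2-C7 at 1.89 Å and C4-O3 at 1.96 Å at the transition state. For the new bond, the forecast of 2.05 Å for C7-O3 is 0.47 Å longer than the calculated value. The forecast of 2.15 Å for C2-C7 is 0.26 Å longer than the calculated value. How much of its change has each bond made? C7-O3 has made 63% of its change in bond order, and C4-O3 has made 63% of its change in bond order. At the transition state, C4-O3 and C7-O3 are about equally far along. For the carbon-carbon bond to the acid group, C2-C7 has made 51% of its change in bond order at the transition state. Turning to the comparison of the two bonds at C7: the blind forecast that C2-C7 would be further along than C7-O3 at the transition state has the numbers leaning against it: they put C7-O3 ahead, though not by enough on every measure for a firm call. The bond between the methylene carbons shows a bond order of 1.37 for C4-C2 at the transition state. As to where the saddle point stands between the two sides, the transition state is central.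

Now the energies. The calculation finds a 67.2 kcal/mol barrier above the reactant. On that height, the blind forecast of 62.0 kcal/mol for the barrier lies 5.2 kcal/mol under the calculated value. The two sides differ by a 20.4 kcal/mol reaction energy. For the way back, ethylene and the peroxy acid face a reverse barrier of 46.8 kcal/mol above the separate products.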